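`C[c:7]1[n:8][n:1][cH:10][n:5][n:9]1.O=[N+]([O-])[CH:6]=[CH2:4]>>C[C@:7]12[N:8]=[N:1][C@H:10]([N:5]=[N:9]1)[CH2:4][C@@H:6]2[N+](=O)[O-]`

`C[c:7]1[n:8][n:1][cH:10][n:5][n:9]1.[CH2:6]=[CH2:4]>>C[C@@:7]12[N:8]=[N:1][C@@H:10]([N:5]=[N:9]1)[CH2:4][CH2:6]2`

As drawn, from left to right, either reaction is a Diels-Alder reaction of an azine with an alkene or allene.

The nitro member and the hydrogen member share their azine: a six-membered ring of four nitrogens and two carbons, running C7, N8, N1, C10, N5, N9, with a methyl group on C7 and a hydrogen on C10. Each member brings this ring to an alkene whose double bond joins C6 and C4. In both reactions two bonds form, C7-C6 and C10-C4, and C6-C4 drops to a single bond. Within the ring, C7-N8, C7-N9, N1-C10 and N5-C10 each drop to a single bond, while N8-N1 and N9-N5 each rise to a double bond. The one group that is changed stands on C6. In the nitro member, C6 carries a nitro group, bonded through its nitrogen, and the alkene is nitroethene; in the hydrogen member, C6 carries a hydrogen in that place, and the alkene is ethene. C6 is itself a reacting atom, gaining its bond to C7, the methyl-bearing carbon. C4 is a methylene end in both. Each product is a bridged bicycle with C7 and C10 as bridgeheads, joined by three two-atom bridges: N8-N1, N9-N5 and C6-C4. The nitro member's product keeps the nitro group on C6, next to C7.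

The geometries come from the gas phase for both media; the kind of energy and the level stay the same throughout: electronic energy, at B3LYP-D3(BJ)/def2-SVP; both members' barriers are counted from the separated molecules; gaps of 1.0 kcal/mol or less are left uncalled.

The barriers in the gas phase are 10.6 kcal/mol for the nitro member and 8.6 kcal/mol for the hydrogen member: the two lie 2.0 kcal/mol apart, and the hydrogen member has the lower barrier.

In a conductor-like polarizable continuum model of toluene, the nitro member has a barrier of 10.9 kcal/mol and the hydrogen member one of 8.1 kcal/mol: the hydrogen member has the lower barrier, by 2.8 kcal/mol.

With the change of medium the nitro member's barrier moves by +0.3 kcal/mol and the hydrogen member's by -0.5 kcal/mol; the hydrogen member's barrier less the nitro member's makes a gap of -2.0 kcal/mol before the change and of -2.8 kcal/mol after, a move of 0.8 kcal/mol.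

For the 319 pairs counted in this class, which 277 reactions make up, a barrier's move has a median size of 0.5 kcal/mol, a gap's move one of 0.3 kcal/mol, and eight of ten gaps move by no more than 0.8 kcal/mol; 193 of the pairs have a gap that is called in the gas phase: in the conductor-like model of toluene the order is kept in 166 of these, turned round in none and too close to call in 27; the class's count takes in this pair too.

Where a further pair of the class comes in, the gap in the conductor-like model of toluene is usually found within 0.8 kcal/mol of the gap in the gas phase; the barriers themselves move somewhat further: 0.5 kcal/mol in the median against 0.3 kcal/mol, less than twice as far; how true the continuum model is lies outside these numbers.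

Worked on this pair: a move of 0.8 kcal/mol, within the allowance of 0.8 kcal/mol; the pair's order holds: the hydrogen member has the lower barrier in the gas phase and in the conductor-like model of toluene.

How often such an estimate holds was counted on some computed cases of the class; for further cases it may hold less often.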